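`C[C@@H:2]1[O:9][CH2:7][C@H:5](C)[O:3]1`

Four bonds carry the step as drawn: C5-H7 forms, while C7-H7 breaks, O9-C2 breaks and C5-O3 breaks. The starting molecule `C[C@@H]1OC[C@H](C)O1`, with labels `C[C@@H:2]1[O:9][CH2:7][C@H:5](C)[O:3]1`, holds two ring oxygens, O9 and O3, both bonded to C2. O9 is also bonded to C7, O3 is also bonded to C5, and C7 is joined to C5, so the drawn molecule is a ring of five atoms. C2 and C5 each bear a methyl group, and C7 bears the hydrogen H7 that is to move. Once O9-C2 breaks and C5-O3 breaks, the atoms C2 and O3 stay joined to each other and leave as one fragment. Within that fragment C2-O3 rises to a double bond, which gives `CC=O`. The remaining fragment keeps O9, C7 and C5. H7 passes from C7 to the neighbouring C5, and C7-O9 rises to a double bond, which gives `CCC=O`. One molecule thus becomes two carbonyl compounds in the same step, `C[C@@H:2]1[O:9][CH2:7][C@H:5](C)[O:3]1>>C[CH2:5][CH:7]=[O:9].C[CH:2]=[O:3]`. At the saddle point the reacting atoms form a ring of six atoms. The saddle point and the minima on both sides of it were optimised at B3LYP-D3(BJ)/def2-SVP in the gas phase, and every other level enters as a single point on those structures.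

Three questions are open. How high is the barrier of a step that breaks three bonds and moves a hydrogen? What does the change to each of the other levels do to that barrier? What does the step cost from one end of the path to the other? For what comes next, energies are given in electronic energy at B3LYP-D3(BJ)/def2-SVP in the gas phase, unless something else is named, and a barrier is counted from the minimum at the reactant end of the path.

The shifts come ahead of the absolute values, beginning with the level that keeps the basis set of the geometry. In electronic energy in the gas phase, the change from B3LYP-D3(BJ)/def2-SVP to B3LYP/def2-SVP//B3LYP-D3(BJ)/def2-SVP moves the barrier, counted from the minimum at the reactant end of the path, by 0.8 kcal/mol, which counts as about the same. Next is the turn to another level with another basis set: in electronic energy in the gas phase, the change from B3LYP-D3(BJ)/def2-SVP to M06-2X/def2-TZVP//B3LYP-D3(BJ)/def2-SVP raises the barrier, counted from the minimum at the reactant end of the path, by 8.0 kcal/mol. For the remaining level, in electronic energy in the gas phase, the change from B3LYP-D3(BJ)/def2-SVP to ωB97M-V/def2-TZVP//B3LYP-D3(BJ)/def2-SVP raises the barrier, counted from the minimum at the reactant end of the path, by 4.4 kcal/mol.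

With the shifts in hand, the barriers themselves can be set side by side in that order of levels: keeping the structures of the saddle point and of the minima on both sides as B3LYP-D3(BJ)/def2-SVP gave them, the barrier in electronic energy above the minimum at the reactant end of the path in the gas phase is 66.5 kcal/mol at B3LYP-D3(BJ)/def2-SVP, 67.3 kcal/mol at B3LYP/def2-SVP, 74.6 kcal/mol at M06-2X/def2-TZVP and 71.0 kcal/mol at ωB97M-V/def2-TZVP.

The reaction energies are taken in that order too. The step as optimised has a reaction energy of 6.2 kcal/mol in electronic energy between the minima at the two ends of the path at B3LYP-D3(BJ)/def2-SVP in the gas phase. The single point nearest in name yields a reaction energy of 5.3 kcal/mol in electronic energy between the minima at the two ends of the path at B3LYP/def2-SVP//B3LYP-D3(BJ)/def2-SVP in the gas phase. The third level in the list returns a reaction energy of 11.6 kcal/mol in electronic energy between the minima at the two ends of the path at M06-2X/def2-TZVP//B3LYP-D3(BJ)/def2-SVP in the gas phase. The list closes with a reaction energy of 9.2 kcal/mol in electronic energy between the minima at the two ends of the path at ωB97M-V/def2-TZVP//B3LYP-D3(BJ)/def2-SVP in the gas phase.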